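`[N-:3]=[N+:6]=[O:9].CCC[C:5]#[C:4]C`

O9-C5 and N3-C4 are the two bonds to be made in `[N-:3]=[N+:6]=[O:9].CCC[C:5]#[C:4]C>>CCC[c:5]1[o:9][n:6][n:3][c:4]1C`. As drawn, from left to right, this step is a 1,3-dipolar cycloaddition of nitrous oxide to an alkyne.

What are the two molecules on the left? Nitrous oxide is an open chain of three atoms, N3, N6 and O9, joined by double bonds, with a negative formal charge on N3 and a positive one on N6. The alkyne is a chain of six carbons whose triple bond joins C4 and C5.

What sits at the reacting atoms? C4 carries a methyl group and C5 a propyl group, while O9 and N3 are the two ends of the chain and carry no substituent.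

What stands on the right? One molecule, an oxadiazole, whose five ring atoms run O9, N6, N3, C4, C5 and bear no formal charge.

What becomes of the bonds already there? No bond breaks; O9-N6 drops to a single bond, and C5-C4 drops to a double bond.

The geometries come from B3LYP-D3(BJ)/def2-SVP and stay the same at both levels; the comparison is of electronic energies in the gas phase; each reaction energy is taken between the separate, relaxed molecules of the two sides. From M06-2X/def2-TZVP to ωB97M-V/def2-TZVP this step's reaction energy goes from -42.5 kcal/mol to -46.3 kcal/mol, a shift of -3.8 kcal/mol. Among the 56 steps counted for this class, shifts run from -3.9 kcal/mol to -3.1 kcal/mol in eight cases of ten, with a median of -3.4 kcal/mol; this step is among those counted and lies inside that span. Given a further step of the class, its reaction energy at M06-2X/def2-TZVP less 3.4 kcal/mol stands for the one at ωB97M-V/def2-TZVP; 0.5 kcal/mol is the margin, that span's farthest reach from its median; what the margin covers is the shift's spread among the counted steps, not the error of either level. On this step: -42.5 kcal/mol less 3.4 kcal/mol gives -45.9 kcal/mol, against -46.3 kcal/mol at ωB97M-V/def2-TZVP, a gap of 0.4 kcal/mol, inside the margin.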